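In `N#C[C:10]#[N+:1][CH-:4][C:3]1=[C:5]([CH3:9])CCCC1>>N#C/[CH:10]=[N:1]/[CH:4]=[C:3]1/CCCC[C:5]1=[CH2:9]`, one bond has to form and one has to break: H9-C10 forms and H9-C9 breaks. H9 starts on the methyl carbon C9, which stands on the ring atom C5, and it ends on C10, the carbon that is bonded to N1 and carries the cyano group. The ring as drawn has six members. C4 bears the formal negative charge and N1 the formal positive charge, and in the product both formal charges are gone. The shift of one hydrogen also rearranges the bonds between the heavy atoms: C9-C5 rises to a double bond, C3-C4 rises to a double bond, C5-C3 drops to a single bond, and N1-C10 drops from a triple to a double bond. The step drawn here, read from left to right, is a [1,6] shift of hydrogen from a methyl group, cis to the dipole on the far carbon of the vinyl group, to the nitrile carbon of a C-vinyl nitrile ylide, giving a 2-azatriene.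

How high is the saddle point of this shift? That question is open in more ways than it looks. What has to be known before any figure is trusted? Where the count starts, which method gives the energy, and which medium surrounds the molecule. The terms have to come before the figure: unless the sentence names something else, read every energy as electronic energy at ωB97M-V/def2-TZVP on geometries from B3LYP-D3(BJ)/def2-SVP in the gas phase and every barrier as measured from the reactant at its lowest located minimum. On those terms the shift has a barrier that comes to 18.4 kcal/mol above the reactant at its lowest located minimum, in electronic energy at ωB97M-V/def2-TZVP//B3LYP-D3(BJ)/def2-SVP in the gas phase.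

Is that starting point the one to take? A second zero is available, the minimum where the path itself begins. Taken from there, the step shows a barrier that comes to 16.6 kcal/mol above the minimum at the reactant end of the path, in electronic energy at ωB97M-V/def2-TZVP//B3LYP-D3(BJ)/def2-SVP in the gas phase.

What becomes of the figure when the structures stay and the method changes? With the saddle point and the minima on both sides kept as optimised at B3LYP-D3(BJ)/def2-SVP, the barrier in electronic energy above the reactant at its lowest located minimum in the gas phase comes to 15.6 kcal/mol at B3LYP-D3(BJ)/def2-SVP, 15.6 kcal/mol at B3LYP-D3(BJ)/6-31G(d), 16.6 kcal/mol at B3LYP-D3(BJ)/def2-TZVP, 14.9 kcal/mol at PBE0-D3(BJ)/def2-TZVP and 18.4 kcal/mol at ωB97M-V/def2-TZVP. How far do three of these figures stand from the figure of the geometry's own level? Staying with the same functional, in electronic energy in the gas phase, the change from B3LYP-D3(BJ)/def2-SVP to B3LYP-D3(BJ)/6-31G(d)//B3LYP-D3(BJ)/def2-SVP moves the barrier, counted from the reactant at its lowest located minimum, by 0.0 kcal/mol: the two values count as about the same. With a second basis set, in electronic energy in the gas phase, the change from B3LYP-D3(BJ)/def2-SVP to B3LYP-D3(BJ)/def2-TZVP//B3LYP-D3(BJ)/def2-SVP moves the barrier, counted from the reactant at its lowest located minimum, by 1.0 kcal/mol: the two values count as about the same. With a new functional as well, in electronic energy in the gas phase, the change from B3LYP-D3(BJ)/def2-SVP to PBE0-D3(BJ)/def2-TZVP//B3LYP-D3(BJ)/def2-SVP moves the barrier, counted from the reactant at its lowest located minimum, by 0.7 kcal/mol: the two values count as about the same.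

And the medium, the last of the three questions? Two solvents can be asked about, each in two continuum models. With the first solvent, the barrier, counted from the reactant at its lowest located minimum, rises by 1.4 kcal/mol on the way from the gas phase into a conductor-like polarizable continuum model of acetonitrile, at B3LYP-D3(BJ)/def2-SVP, in electronic energy. With its second model, the barrier, counted from the reactant at its lowest located minimum, rises by 2.0 kcal/mol on the way from the gas phase into the SMD (solvation model based on density) continuum model of acetonitrile, at B3LYP-D3(BJ)/def2-SVP, in electronic energy. With the other solvent, the barrier, counted from the reactant at its lowest located minimum, moves by 0.7 kcal/mol on the way from the gas phase into a conductor-like polarizable continuum model of toluene, at B3LYP-D3(BJ)/def2-SVP, in electronic energy: the two values count as about the same. With that solvent's second model, the barrier, counted from the reactant at its lowest located minimum, rises by 1.3 kcal/mol on the way from the gas phase into the SMD (solvation model based on density) continuum model of toluene, at B3LYP-D3(BJ)/def2-SVP, in electronic energy.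

Where does the step lead? It ends at `C=C1CCCC/C1=C/N=C/C#N`. The step has a reaction energy that comes to -15.6 kcal/mol between the minima at the two ends of the path, in electronic energy at ωB97M-V/def2-TZVP//B3LYP-D3(BJ)/def2-SVP in the gas phase. The shift shows a reaction energy that comes to -9.5 kcal/mol between the minima at the two ends of the path, in electronic energy at B3LYP-D3(BJ)/def2-SVP in the gas phase.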